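On the reacting atoms of `C[C:7](=[CH2:2])[N-:8][N+:1]#[C:4]C>>C[C:7]1=[N:8][N:1]=[C:4](C)[CH2:2]1` sit two methyl groups, one on C7 and one on C4. C2 is a methylene end and bears two hydrogens. N8 and N1 bear no group at all: each is bonded to its two neighbours in the chain and to nothing else. The reactant `[CH2:2]=[C:7](C)[N-:8][N+:1]#[C:4]C` is an open chain that runs C2, C7, N8, N1, C4. As drawn, from left to right, this step is a 1,5-electrocyclisation of an N-vinyl nitrile imine.

In the reactant, C2 is double-bonded to C7, C7 is single-bonded to N8, N8 is single-bonded to N1, and N1 is triple-bonded to C4. The formal charges stand on neighbouring atoms: N8 carries the minus charge and N1 the plus charge, and the molecule as a whole is neutral. The methyl group on C4 stands at one terminus of the chain, and the methyl group on C7 stands on the inner carbon of the vinyl unit, next to N8. C2 and C4 are the two termini, both of them carbon, and the reactant has no bond between them.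

The product `C[C:7]1=[N:8][N:1]=[C:4](C)[CH2:2]1` is a neutral five-membered ring of three carbons and two nitrogens, in which the two nitrogens are bonded to each other. It holds no formal charge. Setting the two structures side by side, atom by atom, gives the changes. C4-C2 forms, and this new bond closes the ring between the two termini. C7-C2 drops to a single bond, and N8-C7 rises to a double bond. C4-N1 goes from the triple bond of the reactant to a double bond in the product. N8-N1 is drawn as a single bond on both sides.

In the product, C2 therefore lies between C7 and C4 as a ring methylene, bonded to both and carrying its two hydrogens. C7 keeps its methyl group and is double-bonded to N8; C4 keeps its methyl group and is double-bonded to N1. No atom enters or leaves, and no hydrogen moves: reactant and product are isomers. One bond forms and none breaks.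

Counted from the minimum at the reactant end of the path, the energies are electronic, at B3LYP-D3(BJ)/def2-SVP in the gas phase; how far a bond has come is measured by the share made of its change in Wiberg bond order from end to end of the path. This step's barrier is 17.7 kcal/mol and its reaction energy -39.9 kcal/mol. At the saddle point C4-C2 measures 2.42 Å (bond order 0.33). 26%: so far the forming bond has come at the saddle point; over 104 steps of the class, computed alike, the median is 26%, and the middle eight tenths run from 25% to 28%: this step lies at that median. Of these steps the half with a reaction energy of -39.9 kcal/mol or under has its saddle points at a median of 26%, the other half at 27%: within a point of each other: in this class the two halves do not part; this step is of the more downhill half. Over 154 classes computed alike the classes' saddle points lie at a median of 26% in the most downhill third of the classes, by their median reaction energies (-108.0 kcal/mol to -35.0 kcal/mol), of 39% in the middle third and of 51% in the third at the uphill end (-10.0 kcal/mol to +38.3 kcal/mol); this step's class, at -39.9 kcal/mol, stands in the first third; for related steps textbooks know this direction, the more downhill the earlier the saddle point, as the Hammond postulate. On a next step of this step's class allow for 2 points to either side of the class's median: eight of ten or more of its steps lie within that. B3LYP-D3(BJ)/def2-SVP puts this step's reaction energy too high: on the same geometries ωB97M-V/def2-TZVP gives -50.9 kcal/mol. At ωB97M-V/def2-TZVP the median reaction energy for this step's class would be about -51 kcal/mol in place of -39.9 kcal/mol.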